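In `C[C:3](C)([N:1]=[O:5])[C:2](=O)O>>C[C:3](C)=[N+:1]([O-:5])[C:2](=O)O`, two bonds have to be made or broken: C2-N1 forms and C3-C2 breaks. A carbon-nitrogen bond forms, a carbon-carbon bond breaks, a carbon-nitrogen single bond becomes a double bond and a nitrogen-oxygen double bond becomes a single bond: this pattern the step shares with the other members of its class, steps that start from one molecule, all from a public data set, all recomputed alike. For the class it counts which bonds change and which of them share an atom, nothing else in the molecule; no member has more than 9 non-hydrogen atoms. The reactant is a single open-chain molecule, a carboxylic acid with a nitroso group on its alpha carbon. That alpha carbon is C3, which carries no hydrogen: its four neighbours are two methyl groups, the nitroso nitrogen N1 and the acid carbon C2. N1 has two neighbours as drawn, C3 by a single bond and the terminal oxygen O5 by a double bond, and neither N1 nor O5 bears a formal charge in the reactant. C2 carries the carbonyl oxygen and the hydroxyl group of the acid. The carboxyl group shifts by one atom, from C3 onto the adjacent N1. C3-N1 rises to a double bond, and N1-O5 drops to a single bond. New in the product is a nitrogen with three neighbours, C3, C2 and O5, bearing a formal positive charge, while the terminal O5 bears a formal negative charge; C3 now bears the two methyl groups and its double bond to N1. At the saddle point, three of the four labelled atoms form a ring, and the remaining labelled atom lies outside it. Geometries from B3LYP-D3(BJ)/def2-SVP; on them electronic energies in the gas phase, barriers from the minimum at the reactant end of the path. At B3LYP-D3(BJ)/def2-SVP this step's barrier is 38.3 kcal/mol, at ωB97M-V/def2-TZVP 42.8 kcal/mol: a move by +4.5 kcal/mol. Over 33 steps of the class, computed alike, that change has a median of +4.0 kcal/mol; its middle eight tenths run from +2.6 kcal/mol to +5.7 kcal/mol: this step lies inside that span. For a next step computed alike expect the barrier at ωB97M-V/def2-TZVP within 1.7 kcal/mol of its barrier at B3LYP-D3(BJ)/def2-SVP plus the class's median: it held in eight of ten or more of these steps. Taken as it is, this step's barrier at B3LYP-D3(BJ)/def2-SVP misses the one at ωB97M-V/def2-TZVP by 4.5 kcal/mol; with the median added the sum reads 42.3 kcal/mol and misses by 0.5 kcal/mol: within the allowance. This step belongs to the 33 steps counted.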